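The groups on and next to the reacting atoms can be read off the drawing: `C1OC[C@@H:3]2[C@H]1[NH:8]2>>C1OC[C-:3]2[C@H]1[NH2+:8]2`.

In this step, as in every member of its class, a hydrogen-nitrogen bond forms and a carbon-hydrogen bond breaks; the members are steps that start from one molecule, all from two public data sets and recomputed here. The class takes in which changing bonds share an atom and leaves out all else in a structure; in size the members go up to 9 non-hydrogen atoms.

What is the reactant? It is a bicycle, `C1OC[C@H]2N[C@@H]12`, with no substituent on either ring. A three-membered ring of two carbons and one nitrogen shares a carbon-carbon edge with a five-membered ring of four carbons and one oxygen.

What does each reacting atom carry? C3 is one of the two fusion carbons. It bears H3, the ring nitrogen N8, the other fusion carbon, and a methylene group whose far side is the ring oxygen. N8 bears one hydrogen and has two ring bonds, one to C3 and one to the other fusion carbon. That second fusion carbon carries a hydrogen of its own and a methylene group of its own, which is the other neighbour of the ring oxygen.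

Which bonds change? The C3-H3 bond breaks and the N8-H3 bond forms. The old and the new partner of H3 are directly bonded to each other.

What is new in the product? In `C1OC[C@@H]2[NH2+:8][C-:3]12`, C3 bears no hydrogen, a formal negative charge and no stereo mark. N8 bears two hydrogens and a formal positive charge.

Measured from the minimum at the reactant end of the path, the two barriers share one level, B3LYP-D3(BJ)/def2-SVP, which also gave geometries and harmonic frequencies; the gas counts as ideal, 1 atm, 298.15 K; in this class one molecule passes through the saddle point. The Gibbs free energy of activation is the electronic barrier plus the changes in zero-point energy and thermal enthalpy, plus the entropy term, which is minus the temperature times the change in entropy. A correction of -3.6 kcal/mol leads from this step's barrier of 63.7 kcal/mol in electronic energy to 60.1 kcal/mol in free energy. By itself the entropy term is -0.1 kcal/mol: on one molecule's way to the saddle point, translation and nearly all rotation stay as they were. The class is counted over 197 steps: their median correction is -3.7 kcal/mol, and four in five of them fall between -4.4 kcal/mol and -3.0 kcal/mol; the step told here lies inside that range. To estimate a further step of this class, take 3.7 kcal/mol off its electronic barrier and expect to be within 0.7 kcal/mol, as for at least four in five counted steps. Applied here the rule yields 60.0 kcal/mol, the calculation 60.1 kcal/mol; that leaves 0.1 kcal/mol, which is inside the margin.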